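Which groups sit at the reacting atoms of `N#Cc1cccc([C:7]2=[CH:2][C:1](=O)[CH2:8]2)c1>>N#Cc1cccc([C:7]([CH:2]=[C:1]=O)=[CH2:8])c1`? C1 carries the carbonyl oxygen, C2 one hydrogen, C8 two hydrogens, and C7 an aryl ring with a cyano group meta to the point of attachment. The ring as drawn has four carbons: C1, C2, C7 and C8. What has to change? C1-C8 breaks, C1-C2 rises to a double bond, C7-C8 rises to a double bond, and C2-C7 drops to a single bond. The step drawn here, read from left to right, is an electrocyclic ring opening of a cyclobutenone to a vinylketene.

What could be said before any calculation? The forecaster reasoned that no strong donor or acceptor stood directly on C1 or C8. It thought the cyano group would exert only a weak inductive pull on C7. From this the forecaster expected a barrier like that of an unsubstituted cyclobutenone. The forecaster reasoned that the gain from opening the small ring would roughly balance the cost of turning a ketone carbonyl into a ketene. It expected the open vinylketene to lie above the cyclobutenone, with the conjugation of the aryl group in the product limiting the climb.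

Every figure from here on needs its terms: the level is ωB97M-V/def2-TZVP//B3LYP-D3(BJ)/def2-SVP in the gas phase and the energies are given in electronic energy, unless something else is named; a barrier is counted from the reactant at its lowest located minimum. How high, then, is the saddle point? The calculation finds a 27.5 kcal/mol barrier in electronic energy above the reactant at its lowest located minimum at ωB97M-V/def2-TZVP//B3LYP-D3(BJ)/def2-SVP in the gas phase. The blind forecast of 28.0 kcal/mol for the barrier in electronic energy above the reactant at its lowest located minimum at ωB97M-V/def2-TZVP//B3LYP-D3(BJ)/def2-SVP in the gas phase lies 0.5 kcal/mol over the calculated value and counts as a hit.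

A sceptic asks next whether that figure is the barrier or merely one barrier. With zero-point energy included, the step has a 25.8 kcal/mol barrier in electronic energy with zero-point energy above the reactant at its lowest located minimum at ωB97M-V/def2-TZVP//B3LYP-D3(BJ)/def2-SVP in the gas phase. The enthalpy comes next, with a 25.9 kcal/mol barrier in enthalpy above the reactant at its lowest located minimum at ωB97M-V/def2-TZVP//B3LYP-D3(BJ)/def2-SVP in the gas phase.

A rate needs a further quantity: the reversible work of bringing the reactant to the transition state at fixed temperature and pressure, thermal motion included. The harmonic treatment yields a 25.9 kcal/mol barrier in free energy (harmonic, 1 atm) above the reactant at its lowest located minimum at ωB97M-V/def2-TZVP//B3LYP-D3(BJ)/def2-SVP in the gas phase. Going from electronic energy to free energy (harmonic, 1 atm) at B3LYP-D3(BJ)/def2-SVP in the gas phase lowers the barrier, counted from the reactant at its lowest located minimum, by 1.6 kcal/mol. Does the handling of the low modes change the answer? Treated after Grimme, they leave the step with a 25.9 kcal/mol barrier in free energy (low modes after Grimme, 1 atm) above the reactant at its lowest located minimum at ωB97M-V/def2-TZVP//B3LYP-D3(BJ)/def2-SVP in the gas phase. The remaining question is the standard state. The harmonic modes there give a 25.9 kcal/mol barrier in free energy (harmonic, 1 M) above the reactant at its lowest located minimum at ωB97M-V/def2-TZVP//B3LYP-D3(BJ)/def2-SVP in the gas phase. The Grimme treatment there gives a 25.9 kcal/mol barrier in free energy (low modes after Grimme, 1 M) above the reactant at its lowest located minimum at ωB97M-V/def2-TZVP//B3LYP-D3(BJ)/def2-SVP in the gas phase.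

A barrier says nothing on where the climb ends, and that still has to be asked. The step has a reaction energy in electronic energy between the minima at the two ends of the path at ωB97M-V/def2-TZVP//B3LYP-D3(BJ)/def2-SVP in the gas phase that comes to 1.2 kcal/mol. The geometry level shows a reaction energy in electronic energy between the minima at the two ends of the path at B3LYP-D3(BJ)/def2-SVP in the gas phase that comes to 0.6 kcal/mol. The two sides also show a reaction energy in electronic energy between the separate, relaxed molecules of the two sides at ωB97M-V/def2-TZVP//B3LYP-D3(BJ)/def2-SVP in the gas phase that comes to 0.4 kcal/mol. The blind forecast of 4.0 kcal/mol for the reaction energy in electronic energy between the separate, relaxed molecules of the two sides at ωB97M-V/def2-TZVP//B3LYP-D3(BJ)/def2-SVP in the gas phase lies 3.6 kcal/mol over the calculated value.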